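`C/[CH:1]=[NH+:6]/[CH-:8]N.C[CH2:7]O`

Question: for the step in which a three-atom unit C1, N6, C8 takes up the C7-H7 bond of an alcohol, how high is the barrier, how long are the changing bonds at the saddle point, and where on the path does that saddle point lie?

The forecaster thought on seeing the structures that H7 would travel as a hydride. It reasoned that C1 should be the electrophilic end of the three-atom unit (probably a mistake, as the amino donor on C8 should make C1 the nucleophilic end), and that the hydroxyl group on C7 should make H7 hydridic. On that view of the unit, it expected a carbanionic C8 to close onto C7 in the same event. The forecaster judged that the step should release energy, since a charge-separated species and one bond to hydrogen would be exchanged for two ordinary single bonds. The forecaster argued nevertheless that the climb would be costly, because the hydrogen would have to pass through a bent arrangement while the two carbon ends would still be apart. It expected the saddle point to be ruled by the hydrogen transfer, with C1-H7 partly made and C8-C7 still long. The forecaster concluded that weighing the energy release against the cost of the hydrogen shift should give a central transition state.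

Now the structures as drawn. To name the molecules, partner A is `C/[CH:1]=[NH+:6]/[CH-:8]N`, which bears C1, N6 and C8, and partner B is `C[CH2:7]O`, which bears H7 and C7. Two bonds form, C8-C7 and C1-H7, and one bond, C7-H7, breaks. C1-N6 drops to a single bond. The product `C[CH2:1][NH:6][CH:8](N)[CH:7](C)O` carries the former H7 on C1 and has C7, with its methyl and hydroxyl groups, joined to C8. At the transition state the reacting atoms form a ring of five atoms.

The geometry of that ring comes next, beginning with the carbon-carbon contact. The optimised saddle point has a C8-C7 distance of 2.67 Å at the transition state, and the same pair of atoms ends at a C8-C7 distance of 1.55 Å at the product end of the path. The blind forecast of 2.40 Å for C8-C7 at the transition state is 0.27 Å shorter than the calculated value. The hydrogen sits between its two carbon atoms. On the side of partner A the calculation finds a C1-H7 distance of 1.36 Å. On this length, the forecast of 1.40 Å for C1-H7 is 0.04 Å longer than the calculated value and counts as a hit. On the side of partner B the bond that is being given up begins with a C7-H7 distance of 1.10 Å at the reactant end of the path, and C7-H7 at the transition state, 1.47 Å, is longer than C1-H7, 1.36 Å.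

How far has each bond come? A convention is needed to answer: bond orders are Wiberg bond orders in the IAO basis and charges are IAO charges, at B3LYP-D3(BJ)/def2-SVP. For the carbon-carbon bond, C8-C7 stands at 22% of its change in bond order at the transition state. For the two bonds to hydrogen, C1-H7 stands at 55% of its change in bond order, and C7-H7 stands at 55% of its change in bond order. As to the sequence, along the path C8-C7 lags behind C1-H7, and along the path C1-H7 and C7-H7 change together. The whole event has a synchronicity of 0.75 at the transition state, and the path runs in one stage. Over the three bonds, on average the three forming and breaking bonds stand at 44% of their change in bond order at the transition state. Concerning the place of the saddle point on the path, the blind forecast that the transition state would be central holds: the saddle point is central.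

What remains is the height of the climb. For the energies, what follows is electronic energy at M06-2X/def2-TZVP on geometries from B3LYP-D3(BJ)/def2-SVP in the gas phase wherever nothing else is named, with each barrier counted from the separated molecules. The two molecules face a 23.2 kcal/mol barrier in electronic energy above the separated molecules at M06-2X/def2-TZVP//B3LYP-D3(BJ)/def2-SVP in the gas phase. The blind forecast of 28.0 kcal/mol for the barrier in electronic energy above the separated molecules at M06-2X/def2-TZVP//B3LYP-D3(BJ)/def2-SVP in the gas phase lies 4.8 kcal/mol over the calculated value.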